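The bonds to be made and broken are named by the atom labels in this reaction: `O=C[C:1]1=[CH:6][CH2:5][N:2]=[N:7][CH2:9]1>>O=C[C:1]([CH:6]=[CH2:5])=[CH2:9].[N:2]#[N:7]`. As drawn, from left to right, this step is a retro-Diels-Alder loss of dinitrogen from a 3,6-dihydropyridazine to a diene. The reactant is a six-membered ring of C1, C6, C5, N2, N7 and C9, and it holds two double bonds, C6-C1 between two carbons and N7-N2 between the two nitrogens. Neither nitrogen carries hydrogen, and each has one ring carbon as its other neighbour: N2 is joined to C5, and N7 is joined to C9. C5 and C9 are both methylene carbons with two hydrogens each. C6 carries one hydrogen. C1 carries none; its substituent is the aldehyde group, the one group on the ring besides hydrogen. The two carbons that hold the nitrogens are therefore different: C9 is bonded to C1, the carbon with the aldehyde group, while C5 is bonded to C6, the carbon with the hydrogen. The two bonds that break are C5-N2 and C9-N7, both carbon-nitrogen single bonds, and the ring opens at both of them. No pair of atoms is newly joined, as each bond that gains order is already present in the reactant. C5-C6 rises to a double bond, C1-C9 rises to a double bond and N7-N2 rises to a triple bond, while C6-C1 drops to a single bond. The products are dinitrogen, `N#N`, and the open-chain diene `[CH2:5]=[CH:6][C:1](=[CH2:9])C=O`, in which C5 and C9 are now terminal methylene carbons and C1 still bears the aldehyde group. Gas phase, electronic energies, barriers from the reactant at its lowest located minimum; the geometries come from B3LYP-D3(BJ)/def2-SVP. The barrier of this step: 11.2 kcal/mol at M06-2X/def2-TZVP; 12.4 kcal/mol at ωB97M-V/def2-TZVP; the move, +1.2 kcal/mol. That move has a median of +1.1 kcal/mol in its class (326 steps computed alike) and runs from +0.9 kcal/mol to +1.5 kcal/mol in eight of ten: this step lies inside that span. In eight of ten or more of these steps the class's median, added to the barrier at M06-2X/def2-TZVP, gave the barrier at ωB97M-V/def2-TZVP to within 0.4 kcal/mol: on a next step of the class computed alike allow for that much. For this step too the sum came within the allowance: 12.3 kcal/mol, 0.1 kcal/mol from its barrier at ωB97M-V/def2-TZVP.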